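How close can a forecast made from the structures alone come to the barrier and the transition state of this step?

Let us begin with what the forecaster had in hand. It could see the drawn structures and the list of bonds that change, and it saw no number from the calculation. So you and I will start from the same place, with the step itself: `C[C:6]1=[C:4]([N+](=O)[O-])[C:8](=[O:1])[C:7](=[O:10])[N:2]1C>>C/[C:6]([C:4]([N+](=O)[O-])=[C:8]=[O:1])=[N:2]\C.[C-:7]#[O+:10]`.

The step drawn here, read from left to right, is a loss of carbon monoxide from a pyrrole-2,3-dione to an imidoylketene.

Read the left side with me. The ring has five atoms: N2, C6, C4, C8 and C7. C7 carries O10, C8 carries O1, C4 carries the nitro group, and methyl groups sit on C6 and N2. Two bonds break, N2-C7 and C7-C8, so C7 leaves with O10 as carbon monoxide. In the open chain on the right, N2-C6 rises to a double bond, C8-C4 rises to a double bond, and C4-C6 drops to a single bond, while in the carbon monoxide C7-O10 rises to a triple bond.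

Now follow the reasoning made from that drawing. The forecaster reasoned that the bond between the two carbonyl carbons would be weak. It expected C7-C8 to be stretched far toward rupture at the transition state. The forecaster thought that N2-C7 would be strengthened by its amide character. It expected that bond to have only begun to lengthen. The forecaster guessed a length for each bond from that picture. The forecaster expected the saddle point to sit midway along the path, with one bond nearly gone and the other largely intact. The forecaster expected much of the driving force to come from forming carbon monoxide and the conjugated open chain. It reasoned that a strong amide-type bond would still have to be broken, and it guessed a barrier height from that balance.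

Now we can turn to the calculation, taking the two breaking bonds in turn. The ring starts from N2-C7 at 1.41 Å at the reactant end of the path and C7-C8 at 1.56 Å. Moving along the path, the optimised structure has N2-C7 at 2.17 Å at the transition state. The forecast of 1.58 Å for N2-C7 was 0.59 Å too short. Beside it stands C7-C8 at 2.34 Å. The forecast of 2.05 Å for C7-C8 was 0.29 Å too short.

The saddle point carries a single imaginary frequency of 204i cm-1. Of the stretching of the two breaking bonds in the imaginary mode, C7-C8 makes up 60%.

How far have the bonds come? The bond orders are of Wiberg's kind, in the IAO basis and the charges are IAO charges, at B3LYP-D3(BJ)/def2-SVP. The two breaking bonds stand with N2-C7 with a bond order of 0.26 at the transition state and C7-C8 with a bond order of 0.20. The chain shows N2-C6 with a bond order of 1.76, C8-C4 with a bond order of 1.42 and C4-C6 with a bond order of 1.06. The departing fragment has C7-O10 with a bond order of 2.37, and the ketene end has C8-O1 with a bond order of 2.09. For the departing carbon, the charges run from 0.38 e on C7 at the reactant end of the path to 0.17 e on C7 at the transition state. Along the path the bonds change in one stage, with a synchronicity of 1.00 at the transition state. On average the two breaking bonds stand at 77% of their change in bond order at the transition state. The blind forecast that the transition state would be central does not hold: the saddle point is late.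

That leaves the energy, and one convention comes with it: unless something else is named, an energy here is an electronic energy at ωB97M-V/def2-TZVP on geometries from B3LYP-D3(BJ)/def2-SVP in the gas phase, and a barrier is counted from the minimum at the reactant end of the path. The two ends of the path are separated by a reaction energy in electronic energy between the minima at the two ends of the path at ωB97M-V/def2-TZVP//B3LYP-D3(BJ)/def2-SVP in the gas phase that comes to 29.5 kcal/mol. In the calculation the climb comes out as a barrier in electronic energy above the minimum at the reactant end of the path at ωB97M-V/def2-TZVP//B3LYP-D3(BJ)/def2-SVP in the gas phase that comes to 44.4 kcal/mol. The blind forecast of 34.0 kcal/mol for the barrier in electronic energy above the minimum at the reactant end of the path at ωB97M-V/def2-TZVP//B3LYP-D3(BJ)/def2-SVP in the gas phase was 10.4 kcal/mol too low.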